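`CC(C)/[CH:7]=[S+:8]/[O-:5].CC/[CH:2]=[CH:9]\C>>CC[C@H:2]1[O:5][S:8][C@H:7](C(C)C)[C@H:9]1C`

`CC(C)/[CH:7]=[S+:8]/[O-:5].C/[CH:9]=[CH:2]\c1ccco1>>CC(C)[C@H:7]1[S:8][O:5][C@H:2](c2ccco2)[C@@H:9]1C`

As drawn, from left to right, either reaction is a 1,3-dipolar cycloaddition of a sulfine (a thiocarbonyl oxide) to an alkene.

The ethyl member and the 2-furyl member differ in a single group, the one on C2: a two-carbon chain in the ethyl member, and in the 2-furyl member a five-membered ring of four carbons and one oxygen, joined to C2 through the ring carbon next to that oxygen. The sulfine is the same molecule in both: C7 carries an isopropyl group and a hydrogen and is doubly bonded to S8, with the positive formal charge on S8 and the negative one on O5. Each alkene has the double bond C9-C2, with a methyl group and a hydrogen on C9, and the varied group and a hydrogen on C2. In both members C7-C9 forms and O5-C2 forms, while C7-S8 drops to a single bond and C9-C2 drops to a single bond. The varied group sits directly on C2, an atom that gains a bond to O5. Each product is a neutral ring of five atoms joined by single bonds, closed in the order O5, S8, C7, C9, C2, with the isopropyl group on C7, the methyl group on C9 and the varied group on C2.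

Both levels are asked on one set of geometries, optimised at B3LYP-D3(BJ)/def2-SVP; both members' barriers are counted from the separated molecules; which barrier is the lower is said only for gaps over 1.0 kcal/mol; the barriers are told in electronic energy, in the gas phase.

The barriers at M06-2X/def2-TZVP are 18.5 kcal/mol for the ethyl member and 20.4 kcal/mol for the 2-furyl member: the ethyl member has the lower one, by 1.9 kcal/mol.

At ωB97M-V/def2-TZVP the barrier is 18.7 kcal/mol for the ethyl member and 20.9 kcal/mol for the 2-furyl member, a gap of 2.2 kcal/mol with the ethyl member as the lower.

The ethyl member's barrier moves by +0.2 kcal/mol from M06-2X/def2-TZVP to ωB97M-V/def2-TZVP, the 2-furyl member's by +0.5 kcal/mol: the gap (the 2-furyl member's barrier less the ethyl member's) goes from +1.9 kcal/mol to +2.2 kcal/mol and so moves by 0.3 kcal/mol.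

Across 481 counted pairs of 378 reactions in this class, the sizes of the moves have these medians: 0.3 kcal/mol for a barrier, 0.2 kcal/mol for a gap; for eight of ten gaps the move is 0.4 kcal/mol or less; counted over the 337 pairs whose gap is called at M06-2X/def2-TZVP: the same order at ωB97M-V/def2-TZVP in 320, the other order in none, too close to call in 17; this pair is among those counted.

Where a further pair of the class comes in, the gap at ωB97M-V/def2-TZVP is usually found within 0.4 kcal/mol of the gap at M06-2X/def2-TZVP; a single barrier moves further, though by less than twice as much: 0.3 kcal/mol in the median against 0.2 kcal/mol; the 0.4 kcal/mol comes from the spread of the gaps' moves and holds nothing of the error of either level.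

This pair's gap moves by 0.3 kcal/mol, within the 0.4 kcal/mol that eight of ten keep; the order of the two holds, with the ethyl member the lower at M06-2X/def2-TZVP as at ωB97M-V/def2-TZVP.

How often such an estimate holds was counted on some computed cases of the class; for further cases it may hold less often.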